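`CC(C)O[C:6](/[CH:2]=[N:9]/C)=[CH:8]/[O:3][C:5](C)=O`

What sits on the reacting atoms, before anyone claims anything? C5 is the carbonyl carbon of an acetyl group, and it hangs on O3. O3 stands on C8, and C8 carries a double bond to C6. C6 bears an isopropoxy group and also C2, and C2 carries a double bond to N9. N9 bears a methyl group. Take the drawing as it stands: `CC(C)O[C:6](/[CH:2]=[N:9]/C)=[CH:8]/[O:3][C:5](C)=O>>CC(C)O/[C:6](=[CH:2]/[N:9](C)[C:5](C)=O)[CH:8]=[O:3]`. The step drawn here, read from left to right, is a 1,5-shift of an acyl group from oxygen to nitrogen. N9-C5 forms and O3-C5 breaks. In the drawing C2-C6 rises to a double bond and C8-O3 rises to a double bond, while N9-C2 drops to a single bond and C6-C8 drops to a single bond.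

From these structures one would expect N9 to act as the nucleophile and O3 as the leaving group. The forecaster reasoned that the imine nitrogen would be a poor nucleophile and the ester carbonyl a stabilised target. It argued that the approach of N9 to C5 would cost real energy. A favourable cyclic arrangement and a strong driving force were expected to weigh against that cost. The forecaster reasoned that the step would be strongly downhill and that this would keep the transition state from being late; it expected a central transition state. Attack on a carbonyl should precede loss of the leaving group, so N9-C5 should change ahead of O3-C5. The path was expected to cross one transition state in two recognisable stages.

Every number needs its terms: barriers are counted from the minimum at the reactant end of the path; unless something else is named they are given in electronic energy, in the gas phase, at B3LYP-D3(BJ)/def2-SVP. For the bonds, the bond orders are of Wiberg's kind, in the IAO basis and the charges are IAO charges.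

Where does the transition state lie? The transition state comes at 33% of the stretch of the path in which the bonds change. As to its position by bond order, the blind forecast that the transition state would be central does not hold: the two forming and breaking bonds have made 37% of their change in bond order at the transition state, on average: by that measure (under 40% early, over 60% late) it is early; where it lies on the way, in per cent of the stretch, is another measure.

How high is that saddle point? The calculation yields a 12.6 kcal/mol barrier in electronic energy above the minimum at the reactant end of the path at ωB97M-V/def2-TZVP//B3LYP-D3(BJ)/def2-SVP in the gas phase. Beside it stands a 10.0 kcal/mol barrier in electronic energy above the minimum at the reactant end of the path at B3LYP-D3(BJ)/def2-SVP in the gas phase. The blind forecast of 27.0 kcal/mol for the barrier in electronic energy above the minimum at the reactant end of the path at B3LYP-D3(BJ)/def2-SVP in the gas phase lies 17.0 kcal/mol over the calculated value.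

Now take N9-C5 and O3-C5 beyond the top: how do these two bonds stand there? At 51% of the stretch of the path in which the bonds change the electronic energy at B3LYP-D3(BJ)/def2-SVP in the gas phase is 4.6 kcal/mol above the minimum at the reactant end of the path, with N9-C5 at 1.54 Å (bond order 0.81), O3-C5 at 1.88 Å (0.31).

Did the two bonds change together or one after the other? The blind forecast that N9-C5 would change before O3-C5 along the path stays open: the calculation does not settle it.

How many stages does the path have? The forecast that the path would run in two stages does not hold: the path runs in one stage.

What is left of O3-C5 at the close of the stretch, and how firm is N9-C5? At 99% of the stretch of the path in which the bonds change the electronic energy at B3LYP-D3(BJ)/def2-SVP in the gas phase is 5.1 kcal/mol below the minimum at the reactant end of the path, with N9-C5 at 1.43 Å (bond order 1.01), O3-C5 at 2.57 Å (0.03). The point at 99% of that stretch is not the path's end: its energy stands 2.2 kcal/mol above the minimum at the product end of the path. The step has a reaction energy of -7.3 kcal/mol in electronic energy between the minima at the two ends of the path at B3LYP-D3(BJ)/def2-SVP in the gas phase.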